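`C/[N+:5]([O-:8])=[CH:4]/c1ccc(Cl)cc1.CS[C:9]#[C:6]C`

Notes to self on this step. C4 carries a hydrogen and a para-chlorophenyl ring, N5 carries a methyl group and the formal positive charge, and O8 carries the formal negative charge. On the alkyne, C9 bears the methylthio group and C6 bears a methyl group. The reaction as drawn is `C/[N+:5]([O-:8])=[CH:4]/c1ccc(Cl)cc1.CS[C:9]#[C:6]C>>CS[C:9]1=[C:6](C)[C@H:4](c2ccc(Cl)cc2)[N:5](C)[O:8]1`. As drawn, from left to right, this step is a 1,3-dipolar cycloaddition of a nitrone to an alkyne. Reading the two sides, C4-C6 and O8-C9 form, C4-N5 drops to a single bond, and C6-C9 drops to a double bond.

What should the barrier look like from these structures? The forecaster reasoned that conjugation with the aryl ring should stabilise the dipole and raise the barrier. It reasoned that the linear alkyne would have to bend appreciably and that sulfur would activate the triple bond only modestly. The forecaster expected a demanding barrier from these points.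

And the overall energy? The forecaster reasoned that two pi bonds would be traded for two sigma bonds. It expected the alkyne pi bond to be weak. The forecaster judged that lost conjugation with the aryl ring should offset part of this. The forecaster expected a clearly downhill reaction.

Now the calculation. Energies are given in electronic energy at ωB97M-V/def2-TZVP//B3LYP-D3(BJ)/def2-SVP in the gas phase and a barrier is counted from the separated molecules, unless something else is named. The saddle point has a barrier that comes to 16.5 kcal/mol above the separated molecules, in electronic energy at ωB97M-V/def2-TZVP//B3LYP-D3(BJ)/def2-SVP in the gas phase. The blind forecast of 22.0 kcal/mol for the barrier in electronic energy above the separated molecules at ωB97M-V/def2-TZVP//B3LYP-D3(BJ)/def2-SVP in the gas phase proved 5.5 kcal/mol too high.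

Then up the ladder of energy kinds. Next comes a barrier that comes to 17.5 kcal/mol above the separated molecules, in electronic energy with zero-point energy at ωB97M-V/def2-TZVP//B3LYP-D3(BJ)/def2-SVP in the gas phase. The following rung is a barrier that comes to 16.9 kcal/mol above the separated molecules, in enthalpy at ωB97M-V/def2-TZVP//B3LYP-D3(BJ)/def2-SVP in the gas phase. At B3LYP-D3(BJ)/def2-SVP in the gas phase, enthalpy in place of electronic energy moves the barrier, counted from the separated molecules, by 0.4 kcal/mol: the two values count as about the same.

The free energy of activation is the difference in Gibbs free energy between the saddle point and the state the count starts from. The first such rung is a barrier that comes to 31.5 kcal/mol above the separated molecules, in free energy (harmonic, 1 atm) at ωB97M-V/def2-TZVP//B3LYP-D3(BJ)/def2-SVP in the gas phase. At B3LYP-D3(BJ)/def2-SVP in the gas phase, free energy (harmonic, 1 atm) in place of electronic energy raises the barrier, counted from the separated molecules, by 15.0 kcal/mol. Treating the soft vibrations differently gives a barrier that comes to 32.0 kcal/mol above the separated molecules, in free energy (low modes after Grimme, 1 atm) at ωB97M-V/def2-TZVP//B3LYP-D3(BJ)/def2-SVP in the gas phase. At B3LYP-D3(BJ)/def2-SVP in the gas phase, free energy (low modes after Grimme, 1 atm) in place of electronic energy raises the barrier, counted from the separated molecules, by 15.5 kcal/mol. A change of standard state brings a barrier that comes to 29.6 kcal/mol above the separated molecules, in free energy (harmonic, 1 M) at ωB97M-V/def2-TZVP//B3LYP-D3(BJ)/def2-SVP in the gas phase. Its partner on the other vibrational treatment is a barrier that comes to 30.1 kcal/mol above the separated molecules, in free energy (low modes after Grimme, 1 M) at ωB97M-V/def2-TZVP//B3LYP-D3(BJ)/def2-SVP in the gas phase.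

Where does the count start? The other zero gives a barrier that comes to 24.8 kcal/mol above the complex of the two partners, in electronic energy at ωB97M-V/def2-TZVP//B3LYP-D3(BJ)/def2-SVP in the gas phase. The same zero gives a barrier that comes to 25.8 kcal/mol above the complex of the two partners, in free energy (low modes after Grimme, 1 atm) at ωB97M-V/def2-TZVP//B3LYP-D3(BJ)/def2-SVP in the gas phase. Next, the distance between the two zeros themselves. Counted from the complex of the two partners the barrier in electronic energy at B3LYP-D3(BJ)/def2-SVP in the gas phase is 11.7 kcal/mol higher than counted from the separated molecules. The depth of the complex is no sharp number here: in a double-zeta basis close partners borrow each other's basis functions, and that lowers both the complex and the transition state by a few kcal/mol against the separated molecules.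

Last, where the step leads. The path ends with a reaction energy that comes to -31.4 kcal/mol between the minima at the two ends of the path, in electronic energy at B3LYP-D3(BJ)/def2-SVP in the gas phase. The better treatment has a reaction energy that comes to -38.0 kcal/mol between the minima at the two ends of the path, in electronic energy at ωB97M-V/def2-TZVP//B3LYP-D3(BJ)/def2-SVP in the gas phase. The two sides show a reaction energy that comes to -46.3 kcal/mol between the separate, relaxed molecules of the two sides, in electronic energy at ωB97M-V/def2-TZVP//B3LYP-D3(BJ)/def2-SVP in the gas phase. The blind forecast of -40.0 kcal/mol for the reaction energy in electronic energy between the separate, relaxed molecules of the two sides at ωB97M-V/def2-TZVP//B3LYP-D3(BJ)/def2-SVP in the gas phase proved 6.3 kcal/mol too high.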